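Which bonds have to be made and broken, atom by atom, in `CC(=O)[N-:3][N+:5](C)=[CH2:9].C[C:1]#[C:7]CO>>CC(=O)[N:3]1[N:5](C)[CH2:9][C:7](CO)=[C:1]1C`?

The step drawn here, read from left to right, is a 1,3-dipolar cycloaddition of an azomethine imine to an alkyne.

Two bonds form, C9-C7 and N3-C1, and each joins an atom of one molecule on the left to an atom of the other. The double bond C9-N5 drops to a single bond. C7-C1 is a triple bond on the left and a double bond on the right. No pair of atoms bonded on the left is parted on the right.

What are the two molecules on the left? `[CH2:9]=[N+:5](C)[N-:3]C(C)=O` is the azomethine imine. Its N3 carries the formal negative charge and an acetyl group, its N5 carries the formal positive charge and a methyl group, and its C9 is a methylene end. `CC#CCO` is the alkyne.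

Which end of the alkyne meets which end of the azomethine imine? C1, the alkyne carbon with the methyl group, takes N3. C7, the alkyne carbon with the hydroxymethyl group, takes C9.

What stands on the right? `CC(=O)[N:3]1[C:1](C)=[C:7](CO)[CH2:9][N:5]1C` is a single molecule with a five-membered ring and no formal charges. N3, N5, C9, C7 and C1 are its ring atoms.

How many molecules does each side count? The left side counts two and the right side counts one.

Geometries, harmonic frequencies and energies are all computed at B3LYP-D3(BJ)/def2-SVP in the gas phase; the class is one in which two molecules become one; the two reaction energies told here are taken between the separate, relaxed molecules of the two sides, as the product side's energy less the reactant side's. The electronic reaction energy of this step, -64.6 kcal/mol, becomes -60.1 kcal/mol with zero-point energy: the correction amounts to +4.5 kcal/mol. Zero-point energy is what vibrations hold even at absolute zero; where two molecules join, part of their translation and rotation turns into new vibrations, which add to the product side's zero-point energy. For the 22,029 computed steps of whatever class in which two molecules become one, the largest with 28 non-hydrogen atoms, the median of the corrections is +4.5 kcal/mol and four in five fall between +3.4 kcal/mol and +5.6 kcal/mol; for a similar step of a class not counted here: add 4.5 kcal/mol to its electronic reaction energy; margin 1.1 kcal/mol. That count is mostly of cycloadditions, though, and a whole class of any kind can lie outside its margin. For the 137 steps counted in this class alone the correction has a median of +4.4 kcal/mol and spans +4.0 kcal/mol to +4.7 kcal/mol in four cases of five; this step lies inside that range. On a further step of the class the estimate of the reaction energy with zero-point energy is its electronic reaction energy plus 4.4 kcal/mol, give or take 0.4 kcal/mol (how far that range reaches from its median); neither margin says how accurate a reaction energy is at this level: each measures the spread of the correction. For this step the coarser estimate, -60.1 kcal/mol, meets the computed value to the tenth. By the class's rule the estimate is -64.6 kcal/mol plus 4.4 kcal/mol, or -60.2 kcal/mol: a gap of 0.1 kcal/mol to the computed -60.1 kcal/mol, inside that rule's margin of 0.4 kcal/mol; of the two the rule by the count of molecules lands nearer.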